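In this case the forecaster saw the structures, the bonds that change, the level and the medium by name, and what was asked. It saw no number from the calculation: no energy, no length and no geometry of the transition state.

The reaction as drawn is `c1cc[c:3]([C:7](=[CH2:5])c2c3ccccc3nc(C)c2)c2cc[nH]c12.[CH2:9][N:8](C)C>>c1c[nH]c2c1[c:3]([C:7]([CH2:5][CH2:9][N:8](C)C)c1cc(C)nc3ccccc31)ccc2`.

The drawing shows an addition of a carbon radical at the unsubstituted end of a vinyl arene.

In the substrate, C5 is the methylene carbon of the double bond to C7. C7 carries two fused ring systems, one of them through C3. One of these ring systems has a five-membered ring with a nitrogen bearing hydrogen; the other has a ring nitrogen and a methyl group in a six-membered ring. In the dimethylaminomethyl radical, C9 is the radical carbon, bonded to N8, and N8 carries two methyl groups. C5-C9 forms, C5-C7 turns into a single bond, and the drawn product has its unpaired electron on C7.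

The forecaster reasoned that donation from the nitrogen lone pair into the singly occupied orbital at C9 would make the radical strongly nucleophilic. It judged that C5 would be an unhindered site of attack. The forecaster argued that the new radical at C7 would be delocalized over both ring systems, although it expected the two aryl groups to twist against each other. It thought the electron-poor quinoline ring should lower the acceptor orbital and give a favourable polar match with the radical. The forecaster concluded that a clearly exothermic step should have an early transition state with a long forming bond. It assumed that the intrinsic electronic barrier would be small. The forecaster pictured the partners as held together by dispersion and by contact between the radical and the rings, and it reasoned that giving up part of this contact would add energy. It expected the tightening of soft modes to add a further share. From these arguments the forecaster inferred one free energy barrier and one length for C5-C9 in the transition state.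

The discussion now turns to the calculation. Counting starts at the two partners' complex, with gas-phase free energy (1 atm, 298 K, Grimme's treatment of low modes). OrbMol v2 (a neural network potential) produced both geometries and energies.

For the overall step the calculation gives a reaction energy of -20.2 kcal/mol between the two end minima. The step has a barrier that comes to 6.6 kcal/mol. The blind guess of 6.5 kcal/mol for the barrier lies 0.1 kcal/mol under the calculated value. The start is one located arrangement of the partners, in one conformer, which need not be the lowest.

The geometry comes next. For the double bond of the substrate, the optimised structures show C5-C7 of length 1.33 Å at the start of the path, C5-C7 measuring 1.36 Å at the saddle point and C5-C7 measuring 1.50 Å at the product end of the path. The link between C7 and its ring carbon appears with C7-C3 measuring 1.48 Å at the path's start, C7-C3 measuring 1.47 Å at the saddle and C7-C3 measuring 1.41 Å at the product end of the path. On the radical side, the computed structures have an N8-C9 distance of 1.38 Å at the reactant end of the path, N8-C9 measuring 1.37 Å at the saddle and N8-C9 measuring 1.45 Å at the product end.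

That leaves the bond that forms. The calculation places C5-C9 measuring 1.55 Å at the product end and C5-C9 measuring 2.36 Å at the transition state. The forecast of 2.38 Å for C5-C9 is 0.02 Å longer than the calculated value. The potential was built to copy ωB97M-V with def2-TZVPD.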